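The nitrogen chain of `C/[N:8]=[N+:6](\C)[N-:7]C1CCC1` has a different group at each of its two ends: N8 carries a methyl group and is double-bonded to the central N6, while N7 carries a cyclobutyl group and the formal negative charge. N6 itself bears a further methyl group and the formal positive charge. The alkyne `FC(F)(F)[C:3]#[CH:9]` is unsymmetrical too: its triple bond has a trifluoromethyl group on C3 and a hydrogen on C9. Both ends of the chain must bond to the triple bond, and the two ends of the one can meet the two ends of the other in two ways.

Path 2 pairs N8 with C3 and N7 with C9: `C/[N:8]=[N+:6](\C)[N-:7]C1CCC1.FC(F)(F)[C:3]#[CH:9]>>C[N:8]1[N:6](C)[N:7](C2CCC2)[CH:9]=[C:3]1C(F)(F)F`. Path 1 pairs N8 with C9 and N7 with C3: `C/[N:8]=[N+:6](\C)[N-:7]C1CCC1.FC(F)(F)[C:3]#[CH:9]>>C[N:8]1[N:6](C)[N:7](C2CCC2)[C:3](C(F)(F)F)=[CH:9]1`. On either path, N8-N6 drops to a single bond and C3-C9 drops to a double bond. Each product holds a five-membered ring with three nitrogens in a row. The two products differ in the place of the trifluoromethyl group: in `C[N:8]1[C:3](C(F)(F)F)=[CH:9][N:7](C2CCC2)[N:6]1C` its carbon C3 is bonded to the methyl-bearing N8, and in `C[N:8]1[CH:9]=[C:3](C(F)(F)F)[N:7](C2CCC2)[N:6]1C` to the cyclobutyl-bearing N7.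

Three questions are open. Which of the new bonds has the shorter distance at each transition state? How high is each barrier? And what separates the two transition states?

Both saddle points are cyclic: on each path the reacting atoms form a ring of five atoms. Distances give one gauge of these structures and bond orders another; bond orders are Wiberg bond orders in the IAO basis, at B3LYP-D3(BJ)/def2-SVP. Take path 2. The optimised structure has 2.18 Å for N8-C3 and 2.13 Å for N7-C9 at the transition state of path 2. Bond orders put a figure on the same two contacts: on average the two forming bonds stand at 31% of their change in bond order. Path 1 brings the crossed pairing to its saddle point, where the calculation finds 2.05 Å for N8-C9 and 2.27 Å for N7-C3 at the transition state of path 1. In the bond orders of this structure, on average the two forming bonds stand at 31% of their change in bond order.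

Energies come next, and one convention covers them: unless something else is named, an energy here is an electronic energy at ωB97M-V/def2-TZVP on geometries from B3LYP-D3(BJ)/def2-SVP in the gas phase, and a barrier is counted from the separated molecules. Path 2 and path 1 start from the same two molecules. For the height of the two saddle points, the barrier in electronic energy above the separated molecules at ωB97M-V/def2-TZVP//B3LYP-D3(BJ)/def2-SVP in the gas phase on path 2, 10.8 kcal/mol, and that on path 1, 11.4 kcal/mol, are about the same. Expressed as a gap, the barrier in electronic energy above the separated molecules at ωB97M-V/def2-TZVP//B3LYP-D3(BJ)/def2-SVP in the gas phase of path 1 and that of path 2 lie 0.6 kcal/mol apart, which counts as about the same. As for a verdict between the two pairings, path 2 and path 1 lie too close to name a winner.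

What, then, separates the two transition states? On their position along the reaction, the transition state is early in both paths. The share of bond-order change is the next quantity: the mean share of their change in bond order that the two forming bonds have made at the transition state of path 2, 31%, and that at the transition state of path 1, 31%, are about the same. The two new contacts can also be set against each other within each structure. N8-C3 at the transition state of path 2, 2.18 Å, is longer than N7-C9, 2.13 Å, and N8-C9 at the transition state of path 1, 2.05 Å, is shorter than N7-C3, 2.27 Å. The balance between the two new bonds has a figure of its own: the synchronicity at the transition state of path 1, 0.85, is smaller than that at the transition state of path 2, 0.93.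

For the two products, the reaction energy in electronic energy between the separate, relaxed molecules of the two sides at ωB97M-V/def2-TZVP//B3LYP-D3(BJ)/def2-SVP in the gas phase on path 2, -61.7 kcal/mol, and that on path 1, -61.2 kcal/mol, are about the same. Last come the two barriers once again: the barrier in electronic energy above the separated molecules at B3LYP-D3(BJ)/def2-SVP in the gas phase on path 2, 6.1 kcal/mol, and that on path 1, 6.6 kcal/mol, are about the same.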